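Student: How high is the barrier for pushing dihydrogen out of one methylene group of this ring, and how close can one get to it from the drawing alone?

Tutor: Start with what the forecaster could see, and what not. It had the structures, the list of bonds that change, the level and the medium. It had no number from the calculation. The starting material is `C1COCCO1`, a saturated six-membered ring with two oxygen atoms. With labels the step is `C1C[O:8][CH2:9]CO1>>C1C[O+:8]=[C-:9]CO1.[H][H]`. C9 is a ring carbon bonded to O8, and it carries both H9a and H9b. In the step C9-H9a breaks, C9-H9b breaks and H9a-H9b forms. The three reacting atoms C9, H9a and H9b make a three-membered ring at the transition state. The products are `[C-:9]1=[O+:8]CCOC1` and `[H][H]`, and the ring product is drawn with a positive formal charge on O8 and a negative one on C9.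

From this the forecaster reasoned that two strong bonds to hydrogen would be traded for a single bond between the hydrogens and a carbon left short of partners. It expected the lone pair on O8 to help the carbon somewhat, and it expected the cost to remain heavy all the same. The forecaster also thought that bringing two hydrogens of one carbon toward each other should be demanding in itself. Its guess for the barrier was built on these two thoughts. The forecaster argued that so costly a step should have a late transition state. It therefore pictured the two hydrogens as already close to each other, with H9a-H9b expected near its final length. It expected an uneven geometry as well, in which C9-H9a would be clearly stretched while the other hydrogen would have moved away further.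

Now to the transition state that the calculation finds. It has a single imaginary frequency of 807i cm-1, and the path runs in one stage. The geometry there shows 0.90 Å for H9a-H9b and 1.35 Å for C9-H9a and 1.89 Å for C9-H9b at the transition state. For the starting point of the two breaking bonds, the calculation gives a C9-H9a distance of 1.10 Å at the reactant end of the path and a C9-H9b distance of 1.11 Å. The free dihydrogen shows an H9a-H9b distance of 0.76 Å at the product end of the path.

How far has each bond changed? A convention is needed here: bond orders are Wiberg bond orders in the IAO basis and charges are IAO charges, at B3LYP-D3(BJ)/def2-SVP. By that count, H9a-H9b has made 51% of its change in bond order at the transition state, and C9-H9a has made 53% of its change in bond order. For the third bond, C9-H9b has made 60% of its change in bond order. As an overall figure, on average the three forming and breaking bonds stand at 55% of their change in bond order. The neighbouring oxygen takes part too, since the calculation gives a C9-O8 bond order of 1.28.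

Then the energy, again with its convention: the level is ωB97M-V/def2-TZVP//B3LYP-D3(BJ)/def2-SVP in the gas phase and the energies are given in electronic energy, unless something else is named; a barrier is counted from the minimum at the reactant end of the path. The calculation gives a barrier of 91.5 kcal/mol in electronic energy above the minimum at the reactant end of the path at ωB97M-V/def2-TZVP//B3LYP-D3(BJ)/def2-SVP in the gas phase. For the step from end to end it gives a reaction energy of 77.5 kcal/mol in electronic energy between the minima at the two ends of the path at ωB97M-V/def2-TZVP//B3LYP-D3(BJ)/def2-SVP in the gas phase.

That leaves the guesses, one at a time. On the height of the climb, the blind forecast of 85.0 kcal/mol for the barrier in electronic energy above the minimum at the reactant end of the path at ωB97M-V/def2-TZVP//B3LYP-D3(BJ)/def2-SVP in the gas phase came out 6.5 kcal/mol too low. On the place of the saddle point along the path, the blind forecast that the transition state would be late does not hold: this is a central transition state. On the bond between the two hydrogens, the blind forecast of 0.98 Å for H9a-H9b at the transition state came out 0.08 Å too long, which counts as a hit. On the stretched bond from carbon to hydrogen, the forecast of 1.50 Å for C9-H9a came out 0.15 Å too long, which counts as a hit.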